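Let us write the step on the board and look at it as the forecaster did, with nothing in hand but the drawing: `C1[C@H](C[C@@H]2[C@]([CH:11]=[O:2])(C1)O2)C(C)=C.C1CC[N:10](/[CH:4]=[CH:6]/C)[C@@H]1[C:5]([OH:1])=O>>[C@H]1(CCC/[N+:10]1=[CH:4]\[C@H:6]([C@H:11]([OH:2])[C@]12CC[C@H](C[C@H]1O2)C(C)=C)C)[C:5](=O)[O-:1]`. The forecaster thought of one cyclic event in which C6 would attack C11 and H1 would go over to O2.

We read the drawing alongside that thought. The substrate has its aldehyde, C11 doubly bonded to O2, on a carbon of the epoxide ring. In the propanal proline enamine, N10 bears C4, C4 is doubly bonded to C6, and C6 bears the methyl group; H1 sits on O1 of the acid. In the product, C11-C6 and O2-H1 are new bonds and H1-O1 is lost. There, C4-C6 and C11-O2 have dropped to single bonds, N10 is doubly bonded to C4 and carries a formal positive charge, and O1 carries a formal negative charge. The change drawn is an addition of a proline enamine to an aldehyde.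

Now we follow the forecaster's reasoning. The forecaster reasoned that unbalanced alkoxide and iminium charges would be costly, so the proton should move along with the forming carbon-carbon bond. It reasoned that the epoxide oxygen beside the aldehyde should lower the barrier. The fully substituted epoxide carbon next to C11 and the methyl group on C6 should keep the forming bond from becoming very short. The forecaster expected a short oxygen-to-oxygen contact in the cyclic array, so the developing alkoxide should draw the proton and stretch H1-O1 well beyond a normal hydroxyl length. For the barrier, the forecaster reasoned that internal acid catalysis should keep the electronic part down. The tight cyclic arrangement should cost some free energy, and poorly stabilised charge should add to that cost.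

Now we turn to the calculation. The source of energies and coordinates is OrbMol v2, a neural network potential. Gas-phase free energy (298 K, 1 atm, low modes treated after Grimme) is meant, counted from the two partners' complex, if nothing else is said.

For this step the computation shows a 13.6 kcal/mol barrier. The blind guess of 15.0 kcal/mol for the barrier lies 1.4 kcal/mol over the calculated value. Beside it we note a reaction energy that comes to 1.1 kcal/mol between the minima at either end. The path began from one initial conformer.

We go to the carbon-carbon bond, where the saddle point shows C11-C6 at 1.98 Å in the transition structure. The guess of 2.00 Å for C11-C6 is 0.02 Å longer than the calculated value. On the product side we find C11-C6 measuring 1.56 Å at the end of the path.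

The bond orders are Wiberg values, computed with GFN2-xTB. Along the carbon and nitrogen atoms of the saddle point we see C11-C6 with a bond order of 0.42 in the transition structure, C4-C6 with a bond order of 1.36 and N10-C4 with a bond order of 1.41. Around the oxygens of the aldehyde and the acid we see C11-O2 with a bond order of 1.45 and O1-C5 with a bond order of 1.23.

That leaves the proton. The same picture has O2-H1 with a bond order of 0.14 and H1-O1 with a bond order of 0.69. O2-H1 in the transition state, 1.53 Å, is longer than H1-O1, 1.02 Å. On the product side stands O2-H1 measuring 0.99 Å at the product end. The acid of the reactants has H1-O1 measuring 0.98 Å at the reactant end, and the saddle point has an H1-O1 separation of 1.02 Å at the saddle. The guess of 1.20 Å for H1-O1 is 0.18 Å longer than the calculated value. The potential mimics ωB97M-V in def2-TZVPD. A shift fitted to DFT on like steps lowered the energy of the saddle point by three tenths of a kcal/mol.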